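Which bonds change in this step, and how far does its barrier depend on the kind of calculation behind it?

Take the groups at the reacting atoms straight from the drawing, `CC(C)/[CH:1]=[CH:8]/[CH2:3][SiH3:9]>>CC(C)[C@H:1]([CH:8]=[CH2:3])[SiH3:9]`. The step drawn here, read from left to right, is a 1,3-silyl shift of an allylsilane.

On the left, C1 bears an isopropyl group and one hydrogen, and a double bond joins it to C8. That double bond is drawn trans. C8 bears one hydrogen and nothing else beyond its two carbon neighbours. A single bond joins C8 to C3, a methylene carbon, and C3 carries the silyl group through Si9, a silicon atom with three hydrogens of its own. So the three carbons C1, C8 and C3 stand in a row, with the isopropyl group on one end carbon and the silyl group on the other. Neither molecule in this step contains a ring, and the two are isomers.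

Now the changes, which all belong to the same step. Si9-C3 breaks and Si9-C1 forms, so the silyl group ends up on the opposite end of the three-carbon row. C8-C1 drops to a single bond and C3-C8 rises to a double bond. Every hydrogen stays on the atom that bore it: C1 and C8 keep one each, C3 keeps two, and Si9 keeps three.

What is new in the product is a terminal vinyl group made of C8 and C3, attached to C1. C1 now bears four different groups, namely hydrogen, isopropyl, silyl and vinyl, and it is a stereocentre, drawn with one definite configuration.

Both barriers are electronic energies in the gas phase, counted from the reactant at its lowest located minimum, on geometries from B3LYP-D3(BJ)/def2-SVP. 51.0 kcal/mol at B3LYP-D3(BJ)/def2-SVP, 48.7 kcal/mol at ωB97M-V/def2-TZVP: this step's barrier moves by -2.3 kcal/mol between the two. Of its class 138 steps are computed alike: for them that move has a median of -1.5 kcal/mol, and eight of ten lie between -2.7 kcal/mol and 0.0 kcal/mol: this step lies inside that span. A next step of this class computed alike: its barrier at B3LYP-D3(BJ)/def2-SVP plus the class's median, give or take 1.5 kcal/mol, is what to expect at ωB97M-V/def2-TZVP: it held in eight of ten or more of these steps. On this step itself 51.0 kcal/mol with the median added gives 49.5 kcal/mol, 0.8 kcal/mol from the 48.7 kcal/mol at ωB97M-V/def2-TZVP: within that allowance; taken as it is, the barrier at B3LYP-D3(BJ)/def2-SVP misses that at ωB97M-V/def2-TZVP by 2.3 kcal/mol; this step is itself among the 138 steps counted.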